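What has to change in the bonds from one side of `C[C@:4]12C[C@H](C3CCC3)[C@H:6]([CH:9]=[N:2]1)[N:7]=[N:3]2>>C[C:4]1=[N:2][CH:9]=[CH:6][C@@H](C2CCC2)C1.[N:7]#[N:3]` to the other?

C4-N3 and N7-C6 are the two bonds that have to break, and no new bond joins atoms that stand apart on the left. The step drawn here, read from left to right, is a retro-Diels-Alder loss of dinitrogen from the bridged adduct of an azine and an alkene or allene. Start on the left, with the single molecule `C[C@:4]12C[C@H](C3CCC3)[C@H:6]([CH:9]=[N:2]1)[N:7]=[N:3]2`. C4 and C6 are its two bridgeheads, and three bridges of two atoms each run between them: N3-N7, C9-N2 and a carbon bridge. C4 bears a methyl group and C6 a hydrogen atom, and a cyclobutyl group stands on the bridge carbon bonded to C6. The two bonds that have to break are the ones that tie atoms N3 and N7 to the bridgeheads, and these two atoms leave as a molecule of their own, dinitrogen, `N#N`, with a triple bond between them. The other product is `C[C:4]1=[N:2][CH:9]=[CH:6][C@@H](C2CCC2)C1`, a six-membered ring made of the two remaining bridges with C4 and C6, and N2 is its one nitrogen. In this ring C4-N2 rises to a double bond, C6-C9 rises to a double bond, and C9-N2 drops to a single bond.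

In this class one molecule becomes two; each reaction energy is the difference between the separate, relaxed molecules of the two sides: what the product side has, less what the reactant side has; the level is B3LYP-D3(BJ)/def2-SVP in the gas phase, for geometries and harmonic frequencies too; 298.15 K, every species an ideal gas at 1 atm. In electronic energy the reaction energy is -31.5 kcal/mol, in free energy -46.8 kcal/mol: this step's correction comes to -15.3 kcal/mol. The entropy term alone comes to -13.1 kcal/mol: two molecules move and turn freely where one did, and what was vibration is now free motion; the rest of the correction, -2.2 kcal/mol, is zero-point energy and thermal enthalpy. Over 8,144 computed steps of every class in which one molecule becomes two (up to 24 non-hydrogen atoms), the correction has a median of -15.1 kcal/mol, and four in five lie between -17.1 kcal/mol and -13.3 kcal/mol; where no class is known, take 15.1 kcal/mol off the electronic reaction energy and keep a margin of 2.0 kcal/mol. That margin comes from the steps counted, most of which lose a small molecule, and does not hold for every class: many steps that split a molecule take off about 18 kcal/mol. In this class by itself 538 steps are counted: a median correction of -15.3 kcal/mol, with four in five from -15.8 kcal/mol to -14.9 kcal/mol; the step told here stands inside that range. On a further step of the class the estimate of the reaction energy in free energy is its electronic reaction energy less 15.3 kcal/mol, give or take 0.5 kcal/mol, as far as that range reaches from the median; neither margin says how accurate a reaction energy is at this level: each measures the spread of the correction. Worked on this step, the rule by the count of molecules gives -46.6 kcal/mol; computed: -46.8 kcal/mol; 0.2 kcal/mol apart, inside the count's margin of 2.0 kcal/mol. With the class's median, -31.5 kcal/mol less 15.3 kcal/mol, the estimate for this step, -46.8 kcal/mol, meets the computed value to the tenth; of the two the class's rule lands nearer.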